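The bonds to make and break stand in the drawn reaction `C[C:1](=O)[O:5]/[CH:7]=[CH:3]\[C:4](c1ccco1)=[O:9]>>C[C:1](=O)[O:9]/[C:4](c1ccco1)=[CH:3]\[CH:7]=[O:5]`: O9-C1 forms and O5-C1 breaks. As drawn, from left to right, this step is a 1,5-shift of an acyl group between the two oxygens of an enol ester of a 1,3-dicarbonyl compound. The reactant is built on a chain of three carbons, C7, C3 and C4. C7 bears one hydrogen and the oxygen O5, and a double bond joins it to C3, which also bears one hydrogen. C4 is a ketone carbon: it is doubly bonded to O9 and joined to a furan ring through the ring carbon next to the furan oxygen. O5 links C7 to C1, the carbonyl carbon of an acetyl group. C1 also bears a methyl group and a doubly bonded oxygen without a label. As drawn, O5 and C4 stand on the same side of the C3-C7 double bond, and C7, C3 and C4 lie between O5 and O9 in that order. Along this chain, O9-C4 drops to a single bond, C4-C3 rises to a double bond, C3-C7 drops to a single bond, and C7-O5 rises to a double bond. The product is an isomer of the reactant. New in it are an aldehyde group at C7, with O5 as its carbonyl oxygen, and the link from O9 to C1 on C4, which now bears the furan ring, O9 and a double bond to C3. As drawn, O9 and C7 stand on the same side of that double bond. The furan ring has five ring atoms, and none of its bonds stands among those that change. Both barriers count from the reactant at its lowest located minimum, at B3LYP-D3(BJ)/def2-SVP in the gas phase, with geometries and harmonic frequencies of that level; in this class one molecule passes through the saddle point. Zero-point energy is what a molecule's vibrations keep at absolute zero; a barrier takes in its change from starting point to saddle point. This reaction's barrier: 13.6 kcal/mol in electronic energy, 13.1 kcal/mol with zero-point energy; the correction is -0.5 kcal/mol. 213 reactions of the class are counted: their median correction is -0.5 kcal/mol, and four of five run from -0.9 kcal/mol to -0.3 kcal/mol. Among these reactions a correction of -0.5 kcal/mol brought the electronic barrier to the one with zero-point energy, within a margin of 0.4 kcal/mol, in at least four cases in five. Here: 13.1 kcal/mol with the median correction, 13.1 kcal/mol by the calculation: 0.0 kcal/mol apart, inside the margin.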